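`C=[CH:5][N:2](O)[N:6]=[C:7](C)C`

Question: for the shift of the vinyl carbon C5 from N2 to N6 in `C=CN(O)N=C(C)C`, how high is the barrier, how long are the two changing bonds at the saddle point, and where on the path does that saddle point lie?

The forecaster could see the two drawn structures, `C=[CH:5][N:2](O)[N:6]=[C:7](C)C` and `[H]/[O+]=[N:2]/[N:6]([C-:7](C)C)[CH:5]=C`, the bonds that change, the method and the medium. It could see no energy, no distance and no bond order. From the drawing alone the following can be read. N2 carries the hydroxyl group and the vinyl carbon C5, and it is joined to N6, which is doubly bonded to C7 with its two methyl groups. In the step N2-C5 breaks and C5-N6 forms, while the two nitrogen atoms stay joined. In the product as drawn, the oxygen bears a positive formal charge and is doubly bonded to N2, and C7 bears a negative formal charge and is now singly bonded to N6.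

The forecaster pictured the migrating carbon as passing through a bridged arrangement of three centres, partly bonded to both nitrogen atoms. It reasoned that two methyl groups should destabilise a carbanion at C7, and it thought that a positively charged oxygen would be a poor place for charge. The forecaster concluded that the product should be high in energy, with neither charge stabilised beyond the dipolar arrangement itself. A migration that creates such a pair of charges through a three-membered array was expected to be very costly. The forecaster argued that a product high above the reactant should give a transition state that resembles it, so it expected a late one. For the distances it expected the forming bond to be already fairly short, and it expected the breaking bond to be stretched beyond a normal single bond and to be the longer of the two.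

Now to the calculation, geometry before energy. The reactant minimum has N2-C5 at 1.41 Å at the reactant end of the path. At the optimised saddle point the new bond is found as C5-N6 at 1.55 Å at the transition state, and the forecast of 1.85 Å for C5-N6 was 0.30 Å too long. The old bond appears there as N2-C5 at 1.69 Å. On this distance, the forecast of 2.05 Å for N2-C5 was 0.36 Å too long. The motion across the saddle point carries a single imaginary frequency of 544i cm-1.

How far have the bonds come? A convention is needed for that: bond orders are Wiberg bond orders in the IAO basis and charges are IAO charges, at B3LYP-D3(BJ)/def2-SVP. By this count C5-N6 stands at 76% of its change in bond order at the transition state, and N2-C5 stands at 46% of its change in bond order. On average the two forming and breaking bonds stand at 61% of their change in bond order. Regarding the place of the saddle point on the path, the blind forecast that the transition state would be late holds: this is a late transition state.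

What remains is the energy, for which barriers are counted from the minimum at the reactant end of the path; unless something else is named they are given in electronic energy, in the gas phase, at M06-2X/def2-TZVP//B3LYP-D3(BJ)/def2-SVP. The product minimum is reached with a 31.7 kcal/mol reaction energy in electronic energy between the minima at the two ends of the path at M06-2X/def2-TZVP//B3LYP-D3(BJ)/def2-SVP in the gas phase. The climb to the saddle point is a barrier in electronic energy above the minimum at the reactant end of the path at M06-2X/def2-TZVP//B3LYP-D3(BJ)/def2-SVP in the gas phase that comes to 66.7 kcal/mol. The blind forecast of 55.0 kcal/mol for the barrier in electronic energy above the minimum at the reactant end of the path at M06-2X/def2-TZVP//B3LYP-D3(BJ)/def2-SVP in the gas phase was 11.7 kcal/mol too low.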